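Start with the groups around the reacting atoms, in the reaction as drawn: `CC(C)[C:4]1=[CH:3]CCC[C@H:1]1[N:9]=[N+:7]=[N-:2]>>CC(C)[C:4]1=[CH:1]CCC[C@@H:3]1[N:2]=[N+:7]=[N-:9]`. What sits on C1? One hydrogen and the azide group, bound through N9; that chain runs on through N7, which carries the formal positive charge, to the terminal N2, which carries the formal negative charge. And next door? C4 is the ring neighbour of C1 and bears an isopropyl group, and it is double-bonded to C3, which bears one hydrogen. These three carbons belong to a six-membered ring, closed by three methylene groups running from C3 back to C1.

As drawn, from left to right, this step is a [3,3]-sigmatropic shift of an allylic azide (Winstein rearrangement). The two sides of this step are mirror images of one molecule, which a drawing without stereo marks does not show: the step is degenerate.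

Which bonds change? The new bond N2-C3 forms at the terminal nitrogen of the azide, and N9-C1 breaks. C1-C4 rises to a double bond, and C4-C3 drops to a single bond. What is new in the product? C3 now bears the azide group, bound through N2, with N9 as its terminal atom, and C1 is now an alkene carbon with one hydrogen.

Electronic energies in the gas phase, barriers from the reactant at its lowest located minimum; both levels on geometries from B3LYP-D3(BJ)/def2-SVP. 23.8 kcal/mol at B3LYP-D3(BJ)/def2-SVP, 26.6 kcal/mol at ωB97M-V/def2-TZVP: this step's barrier moves by +2.8 kcal/mol between the two. Computed alike, 141 steps of its class show a median move of +2.3 kcal/mol; eight of ten of those steps lie between +1.5 kcal/mol and +3.1 kcal/mol: this step lies inside that span. For a next step computed alike expect the barrier at ωB97M-V/def2-TZVP within 0.8 kcal/mol of its barrier at B3LYP-D3(BJ)/def2-SVP plus the class's median: the sum lay that near in eight of ten or more of the steps counted. By themselves this step's two barriers differ by 2.8 kcal/mol; the sum with the median is 26.1 kcal/mol, 0.5 kcal/mol the distance left: within the allowance. This step is not among the 141 steps counted.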